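I begin with the forecaster's first thought, and the drawing has to stand in front of it. The step as drawn: `CC(=O)/[CH:6]=[N+:7](\C)[CH2-:4].C[C:1]#[C:5]C(F)F>>CC(=O)[C@H:6]1[N:7](C)[CH2:4][C:5](C(F)F)=[C:1]1C`. As drawn, from left to right, this step is a 1,3-dipolar cycloaddition of an azomethine ylide to an alkyne. Partner A is `[CH2-:4]/[N+:7](C)=[CH:6]/C(C)=O`, which bears C4, C6 and N7, and partner B is `C[C:1]#[C:5]C(F)F`, which bears C1 and C5.

The forecaster reasoned that the acetyl group on C6 would pull electron density away from that end of the dipole. I look back at the drawing to place that thought. C6 carries the acetyl group. C4 is a plain methylene end. N7 stands between those two carbons and carries a methyl group. On the other molecule, C1 carries a methyl group and C5 carries the difluoromethyl group. A triple bond joins C1 and C5, and the product draws a double bond there, while the C6-N7 double bond drops to a single bond. Two bonds form: C6-C1 and C4-C5. The product holds a five-membered ring.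

I want three things from the structures alone: two lengths, a barrier and a place on the path. I write each one down before I touch a number.

The lengths come from the two ends of each partner. The forecaster concluded that C4 should be the more electron-rich and more nucleophilic end, probably a mistake, since in an acyl-stabilised ylide that end is usually the enolate-like carbon, here C6. The forecaster judged that the difluoromethyl group would make C5 the more electrophilic carbon of the alkyne, probably also a mistake, since such a group usually makes the far carbon, here C1, the more electrophilic one. On those premises, it thought that C1, with its methyl group, should suit the supposedly electron-poorer C6. The forecaster expected C4-C5 to be the shorter of the two contacts at the transition state, with C6-C1 the longer.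

Next question: how high should the climb be? The forecaster reasoned that the acetyl group should stabilise the dipole. It argued that a saturated fluorinated group would activate the alkyne only mildly. The forecaster inferred a firm number for the barrier from those two thoughts.

Last question: where on the path should the transition state sit? The forecaster reasoned that two pi bonds would be traded for two new single bonds. It expected a strongly exothermic step. It pictured both forming bonds as well beyond single-bond length yet clearly engaged. It concluded that the transition state would be central.

Now I go to the calculation. This transition state has the acetyl carbonyl group turned s-cis to the reacting C6-N7 double bond. The calculation locates it as a saddle point with a single imaginary frequency of 278i cm-1. The path has a single stage. Of the stretching of the two forming bonds in the imaginary mode, C6-C1 makes up 35%.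

I take the two contacts one at a time. The optimised structure has a C6-C1 distance of 2.54 Å at the transition state. The forecast of 2.45 Å for C6-C1 turned out 0.09 Å too short, which counts as a hit. The other forming bond stands at a C4-C5 distance of 2.30 Å. The forecast of 2.20 Å for C4-C5 turned out 0.10 Å too short, which counts as a hit. Side by side, C6-C1 at the transition state, 2.54 Å, is longer than C4-C5, 2.30 Å. In the product I find a C6-C1 distance of 1.53 Å at the product end of the path and a C4-C5 distance of 1.52 Å.

Now the height of the climb. Energies are given in enthalpy at ωB97M-V/def2-TZVP//B3LYP-D3(BJ)/def2-SVP in the gas phase and a barrier is counted from the complex of the two partners, unless something else is named. I check the medium straight away. The barrier, counted from the complex of the two partners, moves by 0.3 kcal/mol on the way from the gas phase into the SMD (solvation model based on density) continuum model of acetonitrile, at B3LYP-D3(BJ)/def2-SVP, in electronic energy: the two values count as about the same. The barrier, counted from the complex of the two partners, moves by 0.4 kcal/mol on the way from the gas phase into the SMD (solvation model based on density) continuum model of toluene, at B3LYP-D3(BJ)/def2-SVP, in electronic energy: the two values count as about the same. I go back to the gas phase and line up the methods. On the geometries optimised at B3LYP-D3(BJ)/def2-SVP, the saddle point's and those of the minima on both sides, the barrier in enthalpy above the complex of the two partners in the gas phase comes to 8.5 kcal/mol at B3LYP-D3(BJ)/def2-SVP, 9.8 kcal/mol at B3LYP/6-31G(d), 9.5 kcal/mol at ωB97X-D/6-311+G(d,p), 9.5 kcal/mol at ωB97X-D/def2-SVP and 8.9 kcal/mol at ωB97M-V/def2-TZVP. The blind forecast of 16.0 kcal/mol for the barrier in enthalpy above the complex of the two partners at ωB97M-V/def2-TZVP//B3LYP-D3(BJ)/def2-SVP in the gas phase turned out 7.1 kcal/mol too high.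

Then the far end of the path. Between the two ends stands a -61.9 kcal/mol reaction energy at ωB97M-V/def2-TZVP//B3LYP-D3(BJ)/def2-SVP in the gas phase, in enthalpy, between the minima at the two ends of the path.

I move on to the frontier orbitals. Partner A has the HOMO of partner A at -5.2 eV at B3LYP-D3(BJ)/def2-SVP and the LUMO of partner A at -1.5 eV at B3LYP-D3(BJ)/def2-SVP. Partner B has the HOMO of partner B at -7.8 eV at B3LYP-D3(BJ)/def2-SVP and the LUMO of partner B at 0.2 eV at B3LYP-D3(BJ)/def2-SVP. I set the two pairings side by side. The gap from the HOMO of partner B to the LUMO of partner A at B3LYP-D3(BJ)/def2-SVP, 6.3 eV, is larger than the gap from the HOMO of partner A to the LUMO of partner B at B3LYP-D3(BJ)/def2-SVP, 5.5 eV.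

One definition before I go on: by bond order is meant the Wiberg bond order in the IAO basis, by charge the IAO charge, at B3LYP-D3(BJ)/def2-SVP. Does charge move between the partners? Partner A has given up 0.12 e of charge at the transition state. Partner B has taken up 0.12 e of charge at the transition state.

How far have the bonds come? The saddle point has a C6-C1 bond order of 0.20 at the transition state and a C4-C5 bond order of 0.26. The bonds already present in the partners stand at a C1-C5 bond order of 2.50 and a C4-N7 bond order of 1.40. I put the forming bonds on a scale from start to finish. C6-C1 has made 20% of its change in bond order. C4-C5 has made 26% of its change in bond order. The step has a synchronicity of 0.87 at the transition state. On average the two forming bonds stand at 23% of their change in bond order at the transition state. The blind forecast that the transition state would be central does not hold: this is an early transition state.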